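`CCC/C(C)=[C:3]1/[CH2:6][C:9](=O)[O:8]1`

The bonds to be broken, C6-C9 and O8-C3, both lie in the ring on the left of `CCC/C(C)=[C:3]1/[CH2:6][C:9](=O)[O:8]1>>CCCC(C)=[C:3]=[CH2:6].O=[C:9]=[O:8]`. The step drawn here, read from left to right, is a loss of carbon dioxide from a 4-alkylidene beta-lactone to an allene. The reactant `CCC/C(C)=[C:3]1/[CH2:6][C:9](=O)[O:8]1` contains a four-membered ring of three carbons and one oxygen. C3 is singly bonded to C6 and O8 and carries a double bond outside the ring to a carbon that bears a methyl and a propyl group. C6 is a methylene carbon with two hydrogens, placed between C3 and the carbonyl carbon C9. C9 carries the carbonyl oxygen and is singly bonded to the ring oxygen O8. Two separate molecules stand on the product side. The hydrocarbon `[CH2:6]=[C:3]=C(C)CCC` is the allene, with C3 as its central carbon and C6 as its methylene end. The other molecule is carbon dioxide, `O=[C:9]=[O:8]`, in which C9 is double-bonded to O8 and to the former carbonyl oxygen. C6-C3 rises to a double bond, and C9-O8 rises to a double bond. No bond joins two atoms that are unconnected in the reactant. Both levels are run on one set of geometries, from B3LYP-D3(BJ)/def2-SVP; by reaction energy is meant the difference between the separate, relaxed molecules of the two sides; the comparison is of electronic energies in the gas phase. From B3LYP-D3(BJ)/def2-SVP to B3LYP-D3(BJ)/def2-TZVP this step's reaction energy goes from 1.9 kcal/mol to -4.2 kcal/mol, a shift of -6.1 kcal/mol; the reaction energy's sign turns between the two levels. Among the 60 steps counted for this class, shifts run from -7.3 kcal/mol to -5.8 kcal/mol in eight cases of ten, with a median of -6.2 kcal/mol; among those counted, this step lies inside that span. Given a further step of the class, its reaction energy at B3LYP-D3(BJ)/def2-SVP less 6.2 kcal/mol stands for the one at B3LYP-D3(BJ)/def2-TZVP, allowing 1.1 kcal/mol, that span's farthest reach from its median; such a margin covers the move from one level to the other and says nothing of the error left at the second. Worked on this step, 1.9 kcal/mol less 6.2 kcal/mol makes -4.3 kcal/mol; the calculation at B3LYP-D3(BJ)/def2-TZVP has -4.2 kcal/mol, a gap of 0.1 kcal/mol, inside the margin. On the same geometries the more reliable ωB97M-V/def2-TZVP gives this step a reaction energy of +2.0 kcal/mol. Whether the step is uphill or downhill therefore depends on the level.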